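The forecaster saw the two drawn molecules, the list of bonds that change, the level of theory and the medium; it saw no energy, no length and no bond order from the calculation. The drawn reaction is `[H]/[N:2]=[N:8]\C.N[C:7](O)=[O:5]>>C[N:8]1[NH:2][O:5][C@:7]1(N)O`. In it, partner A is `N[C:7](=[O:5])O`, which bears O5 and C7, and partner B is `[H]/[N:2]=[N:8]\C`, which bears N2 and N8. The methyl group stands on N8, and a hydrogen stands on N2. C7 carries an amino group and a hydroxyl group beside its double bond to O5. Two bonds form, N8-C7 and N2-O5, and the product `C[N:8]1[NH:2][O:5][C@:7]1(N)O` holds a ring made of two nitrogens, one oxygen and one carbon. In the drawn structures C7-O5 drops to a single bond, and N8-N2 drops to a single bond as well.

From these structures the forecaster reasoned that a four-center addition across a polar double bond offers no orbital pathway with comfortable overlap for both new bonds. It reasoned that N8 would be the more nucleophilic nitrogen and would seek the carbonyl carbon. The forecaster thought that the amino and hydroxyl groups would deactivate this carbon somewhat, yet that it would stay the best site for attack. The contact of nitrogen with carbon was therefore expected to be fairly tight at the saddle point. The bond of N2 to O5 joins two atoms rich in lone pairs, and the forecaster expected it to form reluctantly and to remain stretched. The forecaster argued that the product would pay for a weak nitrogen-oxygen bond and for the loss of the carbonyl double bond. The saddle point should on that reasoning look like the product, and the forecaster classified it as late. The orbital penalty and the costly product should, in the forecaster's view, combine into a high barrier.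

Geometry comes before energy. In the optimised saddle point the reacting atoms form a ring of four atoms, and the structure shows a single imaginary frequency of 728i cm-1. Within this ring the calculation finds N8-C7 measuring 1.73 Å at the transition state. On this carbon-nitrogen contact, the forecast of 1.75 Å for N8-C7 is 0.02 Å longer than the calculated value and counts as a hit. The other new contact appears with N2-O5 measuring 1.84 Å. The forecast of 1.95 Å for N2-O5 is 0.11 Å longer than the calculated value and counts as a hit. For reference, the ring at the end of the path has N8-C7 measuring 1.48 Å at the product end of the path and N2-O5 measuring 1.46 Å.

How far has the bonding come at this geometry? A convention is needed here: by bond order is meant the Wiberg bond order in the IAO basis, by charge the IAO charge, at B3LYP-D3(BJ)/def2-SVP. By this count, the bond order of N8-C7 at the transition state, 0.58, and that of N2-O5, 0.56, are about the same. The other two bonds of the ring show a bond order of 1.06 for C7-O5 at the transition state and a bond order of 1.34 for N8-N2. Expressed as progress, the two forming bonds have made 60% of their change in bond order on average. As to the position of the saddle point along the path, the blind forecast that the transition state would be late does not hold: the transition state is central.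

Charge shifts between the partners can be read next: the saddle point carries a net charge of 0.01 e on partner A at the transition state and a net charge of -0.01 e on partner B at the transition state.

The energies remain, and their convention is this: what follows is electronic energy at ωB97M-V/def2-TZVP on geometries from B3LYP-D3(BJ)/def2-SVP in the gas phase wherever nothing else is named, with each barrier counted from the complex of the two partners. Splitting the climb from the separated molecules into its parts, the 37.8 kcal/mol of electronic energy to distort partner A, the 10.4 kcal/mol of electronic energy to distort partner B and the electronic interaction energy of 22.0 kcal/mol between them add up to the barrier of 70.2 kcal/mol in electronic energy above the separated molecules at B3LYP-D3(BJ)/def2-SVP in the gas phase. The minima at the ends of the path are separated by a reaction energy of 57.5 kcal/mol in electronic energy between the minima at the two ends of the path at ωB97M-V/def2-TZVP//B3LYP-D3(BJ)/def2-SVP in the gas phase. The saddle point itself stands at a barrier in electronic energy above the complex of the two partners at ωB97M-V/def2-TZVP//B3LYP-D3(BJ)/def2-SVP in the gas phase that comes to 82.6 kcal/mol. For this height, the blind forecast of 45.0 kcal/mol for the barrier in electronic energy above the complex of the two partners at ωB97M-V/def2-TZVP//B3LYP-D3(BJ)/def2-SVP in the gas phase lies 37.6 kcal/mol under the calculated value.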